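What can be read off the drawing before anything is computed? In `COc1cccc([B:6](C)[CH2:3][C:9]#[N:4])c1` the boron atom B6 carries three groups: a methyl group, an aryl ring and a cyanomethyl group, bonded through its methylene carbon C3. That methylene carbon is joined to the nitrile carbon C9, and C9 to the nitrile nitrogen N4. In `C[B:6]([CH2:3][C:9]#[N:4])c1ccc(C(C)=O)cc1` the methyl and cyanomethyl groups on B6 stand unchanged, and the one thing that differs is the aryl ring: 3-methoxyphenyl in one member, 4-acetylphenyl in the other. The step is drawn as `COc1cccc([B:6](C)[CH2:3][C:9]#[N:4])c1>>COc1cccc([B:6](C)[N:4]=[C:9]=[CH2:3])c1`. B6-N4 forms and B6-C3 breaks in both members. The drawn reactant has C3-C9 as a single bond and C9-N4 as a triple bond, and the drawn product has each as a double bond. The ring itself is bonded to the reacting atom B6. The methoxy group stands meta to the ring carbon that bears B6, the acetyl group para to it, and neither group sits on a reacting atom or next to one.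

Can a group at that distance reach the barrier at all? The forecaster reasoned that both substituents would act only through the ring on B6. It pictured the nitrogen lone pair donating into the empty boron orbital at the saddle point. It argued that a boron hungrier for electrons should favour the transition state over the reactant. The forecaster thought that a para acetyl group would pull density out of the ring and leave boron readier to accept that lone pair. It expected a meta methoxy group to leave boron roughly as it would be on an unsubstituted ring. The forecaster expected the 4-acetylphenyl member to have the lower barrier and guessed a gap between the two.

The level is ωB97M-V/def2-TZVP//B3LYP-D3(BJ)/def2-SVP in the gas phase, the energies are given in electronic energy and a barrier is counted from the reactant at its lowest located minimum, unless something else is named. On the order of the two members, the blind forecast that the 4-acetylphenyl member would have the lower barrier holds: the barrier in electronic energy above the reactant at its lowest located minimum at ωB97M-V/def2-TZVP//B3LYP-D3(BJ)/def2-SVP in the gas phase for the 4-acetylphenyl member, 26.3 kcal/mol, is lower than that for the 3-methoxyphenyl member, 28.0 kcal/mol. For the gap itself, the barrier in electronic energy above the reactant at its lowest located minimum at ωB97M-V/def2-TZVP//B3LYP-D3(BJ)/def2-SVP in the gas phase of the 4-acetylphenyl member lies 1.7 kcal/mol below that of the 3-methoxyphenyl member. The blind forecast of 1.5 kcal/mol for the gap by which the 4-acetylphenyl member would lie below the other, both barriers taken in electronic energy above the reactant at its lowest located minimum at ωB97M-V/def2-TZVP//B3LYP-D3(BJ)/def2-SVP in the gas phase, came out 0.2 kcal/mol too small, which counts as a hit.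

A sceptic asks next what the two transition states look like, and the terms need fixing before that: the bond orders are of Wiberg's kind, in the IAO basis and the charges are IAO charges, at B3LYP-D3(BJ)/def2-SVP. How far has B6-N4 come in each member, how far has B6-C3 come, and what charge sits on B6, C3 and N4? The two members are about the same in the share of its change in bond order that B6-N4 has made, the share of its change in bond order that B6-C3 has made, the charge on B6, the charge on C3 and the charge on N4, all at the transition state. And where on the path does each saddle point stand? The transition state is central in both members. Where does each step end? The reaction energy in electronic energy between the reactant and the product, each at its lowest located minimum at ωB97M-V/def2-TZVP//B3LYP-D3(BJ)/def2-SVP in the gas phase for the 3-methoxyphenyl member, 0.7 kcal/mol, is higher than that for the 4-acetylphenyl member, -0.6 kcal/mol. Does the gap between the barriers hang on the level of theory? The barrier in electronic energy above the reactant at its lowest located minimum at B3LYP-D3(BJ)/def2-SVP in the gas phase for the 3-methoxyphenyl member, 28.9 kcal/mol, is higher than that for the 4-acetylphenyl member, 26.7 kcal/mol.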